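What do the drawn structures alone tell us? The reactant `CO/[CH:2]=[CH:1]/[O:6][CH2:5][CH:3]=[CH2:7]` carries a methoxy group on C2, and C2 is double-bonded to C1. C1 bears the ether oxygen O6, which is tied through the methylene C5 to a vinyl unit made of C3 and the terminal C7. The product `CO[C@@H:2]([CH2:7][CH:3]=[CH2:5])[CH:1]=[O:6]` keeps the methoxy group on C2, now a stereocentre, beside an aldehyde built from C1 and O6. Reading one drawing against the other, C2-C7 forms and O6-C5 breaks. C1-O6 rises to a double bond, C5-C3 rises to a double bond, C2-C1 drops to a single bond, and C3-C7 drops to a single bond. The six reacting atoms form a ring at the transition state, and the shape treated in this calculation is the boat.

What would one guess with nothing but these drawings? The forecaster reasoned that a sigmatropic shift of this kind should pass through a single cyclic transition state with no intermediate. It reasoned that the boat arrangement should cost extra compared with the chair, and it expected the barrier to be set accordingly. The forecaster thought that the carbonyl being built at C1 and O6 and the methoxy group on C2 would favour charge separation across the ring, so that the carbon-oxygen bond should stretch while the new carbon-carbon bond would still be long. The forecaster judged that an energy-releasing reaction with a real barrier should place its transition state roughly midway.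

Before any of this can be tested, the terms have to be fixed. For the bonds, the bond orders are of Wiberg's kind, in the IAO basis and the charges are IAO charges. For the energies, energies are given in electronic energy at B3LYP-D3(BJ)/def2-SVP in the gas phase, unless something else is named, and a barrier is counted from the minimum at the reactant end of the path.

Where do the two sigma bonds stand on the reactant side of the summit? The calculation gives a point there: at 25% of the stretch of the path in which the bonds change the electronic energy at B3LYP-D3(BJ)/def2-SVP in the gas phase is 25.1 kcal/mol above the minimum at the reactant end of the path, with C2-C7 at 2.63 Å (bond order 0.12), O6-C5 at 1.86 Å (0.56). The next thing to know is the position of the summit itself, and the transition state comes at 38% of the stretch of the path in which the bonds change. On that position, the blind forecast that the transition state would be central holds: judged by how far the bond changes have come, the transition state is central.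

How high is the summit? The calculation gives a barrier of 27.0 kcal/mol in electronic energy above the minimum at the reactant end of the path at B3LYP-D3(BJ)/def2-SVP in the gas phase. On the same geometry a second method gives a barrier of 34.4 kcal/mol in electronic energy above the minimum at the reactant end of the path at ωB97M-V/def2-TZVP//B3LYP-D3(BJ)/def2-SVP in the gas phase. Against the path's own value, the blind forecast of 32.0 kcal/mol for the barrier in electronic energy above the minimum at the reactant end of the path at B3LYP-D3(BJ)/def2-SVP in the gas phase came out 5.0 kcal/mol too high.

What do C2-C7 and O6-C5 look like just past the top? The same two lengths and bond orders are the things to watch, and at 48% of the stretch of the path in which the bonds change the electronic energy at B3LYP-D3(BJ)/def2-SVP in the gas phase is 26.1 kcal/mol above the minimum at the reactant end of the path, with C2-C7 at 2.40 Å (bond order 0.34), O6-C5 at 2.18 Å (0.23).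

Do the two bonds share the work evenly? Two markers speak to this: O6-C5 reaches half of its change at 30% of the stretch of the path in which the bonds change, and C2-C7 reaches half of its change at 61% of that stretch. On the sequence, the blind forecast that O6-C5 would change before C2-C7 along the path holds: along the path C2-C7 lags behind O6-C5.

One question remains, whether the path holds any resting place between its ends. On the form of the path, the forecast that the path would run in one stage holds: the path runs in one stage.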